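What sits where in `[CH2:1]=[N+:9]=[N-:3].CC(C)(C)O/[CH:8]=[CH:7]/C>>CC(C)(C)O[C@H:8]1[N:3]=[N:9][CH2:1][C@@H:7]1C`: C8 carries the tert-butoxy oxygen, C7 carries a methyl group, and C1 is the bare methylene end of the diazo unit, with N9 in the middle and N3 at the terminus. The new bonds are C1-C7 and N3-C8, which close a five-membered ring of C1, N9, N3, C8 and C7. C7-C8 drops to a single bond, and so does C1-N9. As drawn, from left to right, this step is a 1,3-dipolar cycloaddition of a diazo compound to an alkene.

The forecaster reasoned that both partners would trade their pi bonds for two new sigma bonds, so the step should run strongly downhill. It expected a reaction energy typical of that exchange in a five-membered ring. The forecaster argued that an enol ether would be a mismatched partner for a diazo dipole, so the barrier should sit above that of the parent addition to an unsubstituted alkene. The forecaster thought the methyl and tert-butoxy groups would resist both forming bonds, which should raise the barrier a little further and trim the reaction energy. It expected a barrier near the upper end of the range for this class.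

On to the numbers. Energies are given in electronic energy at ωB97M-V/def2-TZVP//B3LYP-D3(BJ)/def2-SVP in the gas phase and a barrier is counted from the separated molecules, unless something else is named. The calculation gives a 19.5 kcal/mol barrier above the separated molecules, in electronic energy at ωB97M-V/def2-TZVP//B3LYP-D3(BJ)/def2-SVP in the gas phase. For the height of the climb, the blind forecast of 19.0 kcal/mol for the barrier in electronic energy above the separated molecules at ωB97M-V/def2-TZVP//B3LYP-D3(BJ)/def2-SVP in the gas phase proved 0.5 kcal/mol too low, which counts as a hit.

Now the same saddle point in the other kinds of energy. Zero-point energy brings in a 21.4 kcal/mol barrier above the separated molecules, in electronic energy with zero-point energy at ωB97M-V/def2-TZVP//B3LYP-D3(BJ)/def2-SVP in the gas phase. Next comes a 20.4 kcal/mol barrier above the separated molecules, in enthalpy at ωB97M-V/def2-TZVP//B3LYP-D3(BJ)/def2-SVP in the gas phase. Then the saddle point sits at a 33.3 kcal/mol barrier above the separated molecules, in free energy (harmonic, 1 atm) at ωB97M-V/def2-TZVP//B3LYP-D3(BJ)/def2-SVP in the gas phase. Grimme's treatment of the low modes puts it at a 33.5 kcal/mol barrier above the separated molecules, in free energy (low modes after Grimme, 1 atm) at ωB97M-V/def2-TZVP//B3LYP-D3(BJ)/def2-SVP in the gas phase. For dissolved species the standard state is the reference concentration that every molecule is taken to sit at, the molar one in place of a fixed gas pressure. On that reference the harmonic treatment has a 31.4 kcal/mol barrier above the separated molecules, in free energy (harmonic, 1 M) at ωB97M-V/def2-TZVP//B3LYP-D3(BJ)/def2-SVP in the gas phase. The low-mode treatment has a 31.6 kcal/mol barrier above the separated molecules, in free energy (low modes after Grimme, 1 M) at ωB97M-V/def2-TZVP//B3LYP-D3(BJ)/def2-SVP in the gas phase.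

All of that counts from the separated molecules. The other starting point is the complex the two partners form. Counted from there, the saddle point stands at a 24.3 kcal/mol barrier above the complex of the two partners, in electronic energy at ωB97M-V/def2-TZVP//B3LYP-D3(BJ)/def2-SVP in the gas phase. Enthalpy from that zero gives a 23.8 kcal/mol barrier above the complex of the two partners, in enthalpy at ωB97M-V/def2-TZVP//B3LYP-D3(BJ)/def2-SVP in the gas phase. On the molar reference the harmonic count gives a 28.3 kcal/mol barrier above the complex of the two partners, in free energy (harmonic, 1 M) at ωB97M-V/def2-TZVP//B3LYP-D3(BJ)/def2-SVP in the gas phase. The low-mode count gives a 26.9 kcal/mol barrier above the complex of the two partners, in free energy (low modes after Grimme, 1 M) at ωB97M-V/def2-TZVP//B3LYP-D3(BJ)/def2-SVP in the gas phase.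

Where does the step lead? The geometry level has a reaction energy that comes to -25.8 kcal/mol between the minima at the two ends of the path, in electronic energy at B3LYP-D3(BJ)/def2-SVP in the gas phase. The path ends with a reaction energy that comes to -33.9 kcal/mol between the minima at the two ends of the path, in electronic energy at ωB97M-V/def2-TZVP//B3LYP-D3(BJ)/def2-SVP in the gas phase. The two sides show a reaction energy that comes to -39.4 kcal/mol between the separate, relaxed molecules of the two sides, in electronic energy at ωB97M-V/def2-TZVP//B3LYP-D3(BJ)/def2-SVP in the gas phase. The blind forecast of -37.0 kcal/mol for the reaction energy in electronic energy between the separate, relaxed molecules of the two sides at ωB97M-V/def2-TZVP//B3LYP-D3(BJ)/def2-SVP in the gas phase proved 2.4 kcal/mol too high.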